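The ring in which the bonds change holds six atoms at the saddle point of the step `CO/[CH:4]=[CH:9]\[CH:3]=[CH2:8].FC[CH:7]=[O:2]>>CO[C@@H:4]1[CH:9]=[CH:3][CH2:8][C@@H:7](CF)[O:2]1`, and it runs through C4, C9, C3, C8, C7 and O2. The step drawn here, read from left to right, is a hetero-Diels-Alder reaction of a diene with a heterodienophile.

Which bonds change? The diene `CO/[CH:4]=[CH:9]\[CH:3]=[CH2:8]` carries a methoxy group on C4, and the heterodienophile `FC[CH:7]=[O:2]` carries a fluoromethyl group on C7. C8-C7 forms and C4-O2 forms. C3-C9 rises to a double bond. C8-C3 drops to a single bond, C9-C4 drops to a single bond, and C7-O2 drops to a single bond.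

Where was the geometry found? The saddle point and the minima on both sides were optimised at B3LYP-D3(BJ)/def2-SVP, and every other level here is a single-point energy on those geometries. That leaves three open questions. What does each other level do to the barrier? How high is the barrier at each level? What reaction energy goes with each level? Unless something else is named, barriers are counted from the separated molecules and given in electronic energy, in the gas phase, at B3LYP-D3(BJ)/def2-SVP.

What does the change to the other functional do, on the smallest basis set in the series? With B3LYP-D3(BJ)/def2-SVP as the reference, B3LYP/6-31G(d)//B3LYP-D3(BJ)/def2-SVP gives a barrier, counted from the separated molecules, that is 7.5 kcal/mol higher, in electronic energy in the gas phase (this shift includes the effect of dropping the dispersion correction).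

The next level keeps that basis set and changes the functional. With B3LYP-D3(BJ)/def2-SVP as the reference, M06-2X/6-31G(d)//B3LYP-D3(BJ)/def2-SVP gives a barrier, counted from the separated molecules, that is 1.5 kcal/mol higher, in electronic energy in the gas phase.

Two further levels keep this functional and change the basis set. With B3LYP-D3(BJ)/def2-SVP as the reference, M06-2X/6-311+G(d,p)//B3LYP-D3(BJ)/def2-SVP gives a barrier, counted from the separated molecules, that is 4.5 kcal/mol higher, in electronic energy in the gas phase. The remaining basis set comes next. With B3LYP-D3(BJ)/def2-SVP as the reference, M06-2X/def2-TZVP//B3LYP-D3(BJ)/def2-SVP gives a barrier, counted from the separated molecules, that is 6.3 kcal/mol higher, in electronic energy in the gas phase.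

How high is the barrier itself, level by level? The geometry's own level yields an 11.4 kcal/mol barrier in electronic energy above the separated molecules at B3LYP-D3(BJ)/def2-SVP in the gas phase. In the order of the shifts, the calculation then brings an 18.9 kcal/mol barrier in electronic energy above the separated molecules at B3LYP/6-31G(d)//B3LYP-D3(BJ)/def2-SVP in the gas phase. Next stands a 12.9 kcal/mol barrier in electronic energy above the separated molecules at M06-2X/6-31G(d)//B3LYP-D3(BJ)/def2-SVP in the gas phase. After that comes a 15.9 kcal/mol barrier in electronic energy above the separated molecules at M06-2X/6-311+G(d,p)//B3LYP-D3(BJ)/def2-SVP in the gas phase. The series closes with a 17.7 kcal/mol barrier in electronic energy above the separated molecules at M06-2X/def2-TZVP//B3LYP-D3(BJ)/def2-SVP in the gas phase.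

Which reaction energy goes with each level? The geometry's own level yields a -34.0 kcal/mol reaction energy in electronic energy between the separate, relaxed molecules of the two sides at B3LYP-D3(BJ)/def2-SVP in the gas phase. In the same order, the calculation then brings a -27.9 kcal/mol reaction energy in electronic energy between the separate, relaxed molecules of the two sides at B3LYP/6-31G(d)//B3LYP-D3(BJ)/def2-SVP in the gas phase. Next stands a -42.2 kcal/mol reaction energy in electronic energy between the separate, relaxed molecules of the two sides at M06-2X/6-31G(d)//B3LYP-D3(BJ)/def2-SVP in the gas phase. After that comes a -36.8 kcal/mol reaction energy in electronic energy between the separate, relaxed molecules of the two sides at M06-2X/6-311+G(d,p)//B3LYP-D3(BJ)/def2-SVP in the gas phase. The series closes with a -35.7 kcal/mol reaction energy in electronic energy between the separate, relaxed molecules of the two sides at M06-2X/def2-TZVP//B3LYP-D3(BJ)/def2-SVP in the gas phase.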